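`C[C:9]#[N+:3][O-:6].COC(=O)[C:5](Br)=[CH2:2]`

Start with the ring of five reacting atoms at the saddle point: C9, N3, O6, C5 and C2. Here is the reaction that supplies them: `C[C:9]#[N+:3][O-:6].COC(=O)[C:5](Br)=[CH2:2]>>COC(=O)[C@@:5]1(Br)[O:6][N:3]=[C:9](C)[CH2:2]1`. What are the two partners? On the left stands a nitrile oxide, `C[C:9]#[N+:3][O-:6]`: a chain of three atoms, C9, N3 and O6, with a methyl group on C9, a triple bond from C9 to N3, a positive formal charge on N3 and a negative formal charge on O6. On the right stands `[CH2:2]=[C:5](Br)C(=O)OC`, an alkene with a double bond between C5 and C2. C2 is a bare methylene end, and C5 carries the bromine and the methyl ester group.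

Which ends meet? Read the product, `COC(=O)[C@:5]1(Br)[CH2:2][C:9](C)=[N:3][O:6]1`, and you can see it for yourself. O6 is bonded to C5 and C9 is bonded to C2, so the chain and the alkene close into a ring. Two bonds form in the same step: C9-C2 and O6-C5. What happens to the multiple bonds you started with? C9-N3 drops to a double bond, and C2-C5 drops to a single bond. And the formal charges? The product as drawn bears none, and N3 and O6 are now neutral ring atoms, joined by a bond drawn single on both sides.

Now look at the substituents. The methyl group stays on C9, and C2 is the ring methylene between C9 and C5. C5 has four different neighbours, namely the bromine, the ester carbon, O6 and C2, so it is a stereocentre in the product as drawn. How high is the barrier to all of this?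

No structure was relaxed in a solvent: each number there rests on single points at the gas-phase geometries and is set against the gas phase; energies are electronic, at B3LYP-D3(BJ)/def2-SVP, the barrier counted from the complex of the two partners; 0.5 kcal/mol or less counts as about the same. For this step the calculation gives a barrier of 13.7 kcal/mol in the gas phase. In the conductor-like model acetonitrile lowers the barrier by 2.1 kcal/mol and toluene lowers it by 1.1 kcal/mol. In SMD acetonitrile lowers the barrier by 2.8 kcal/mol and toluene lowers it by 1.3 kcal/mol. For acetonitrile SMD leaves the barrier 0.7 kcal/mol below the conductor-like model's, the larger of the two gaps between the models. By charge is meant the IAO charge. The labelled atoms are, as drawn, C9, N3 and O6 of `C[C:9]#[N+:3][O-:6]` and C5 and C2 of `[CH2:2]=[C:5](Br)C(=O)OC`: C9-C2 and O6-C5 form, C9-N3 drops to a double bond, and C2-C5 drops to a single bond. Signs aside, the labelled atoms bear about as much charge at the transition state as at the reactant end of the path. Of every 100 steps computed alike whose labelled atoms bear about as much charge, signs aside, at the transition state, acetonitrile in the conductor-like model lowers the barrier in 51, leaves it about the same in 33 and raises it in 16: this step is one of the 51 with the lower barrier; in SMD acetonitrile lowers this step's barrier.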